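`[N:2]1([CH3:8])[CH2:9][C@@H:5]([C@H:4]([CH2:7][CH2:1]1)[CH2:6]CC#Cc1c(cccc1)Cc1ccccc1)[C:3](=O)O`

Look first at the groups around the ring: the carboxylic acid on C5, attached through C3; the chain on C4, which starts at C6 and runs through a triple bond to an aryl ring bearing a benzyl group; and the methyl C8 on N2. Here is the compound: `[N:2]1([CH3:8])[CH2:9][C@@H:5]([C@H:4]([CH2:7][CH2:1]1)[CH2:6]CC#Cc1c(cccc1)Cc1ccccc1)[C:3](=O)O`. The part that moves is the ring C1-C7-C4-C5-C9-N2, with N2 bonded back to C1. What happens here is a piperidine ring passing out of its chair. C6 on C4 is equatorial, C3 on C5 is equatorial and C8 on N2 is axial in the starting chair. The path starts from this chair, which need not be the lower one. A neural network potential named OrbMol v2 gave the energies and coordinates.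

The forecaster saw this chair as already somewhat strained, with the methyl C8 pressing against the axial hydrogens across the ring. Leaving the chair was thought to release part of that strain, as a twist let the methyl splay outward, and the forecaster placed both the barrier and the end form lower than in cyclohexane. Nitrogen looked like a soft corner too, its pyramid flattening easily and its missing substituent making torsion around N2 cheaper. The forecaster judged that the carbon groups on C4 and C5 would cost little at first, as the alkynyl chain could swing away and its far aryl end was too remote to matter. The acid on C5 seemed the key neighbour, for in the chair C3 lay anti to N2 and its hydroxyl could not reach the nitrogen lone pair. In the twist-boat, the forecaster reasoned, C3 could rotate toward N2, and a hydrogen bond from hydroxyl to nitrogen might stabilise the end form, though not fully at the saddle point. The forecaster therefore settled on a moderate barrier and an end form only a little above the start.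

Now the path itself. Every bond stays in place along it, and start and end share the same drawing, with the acid still on C5, the chain still on C4 and the methyl still on N2. From the chair the ring passes to a twist-boat. The potential imitates ωB97M-V with def2-TZVPD. Read the ring first and the nitrogen after it. In the chair the ring's puckering amplitude is 0.57 Å, at the saddle point 0.59 Å, in the twist-boat 0.79 Å. The angle sum at N2 is about 335° in the chair, 339° in the transition state and about 335° in the twist-boat. The zero is the starting minimum, with gas-phase electronic energy. The path climbs to a saddle point 12.4 kcal/mol above the start. One starting conformer lies behind the barrier. The second minimum sits 5.4 kcal/mol above the first. The twist-boat faces a return barrier of 7.0 kcal/mol. The step ends before the other chair, which was left out. Set these results beside the forecast, which came from the drawing alone. On the barrier the forecaster said 8.5 kcal/mol, which is 3.9 kcal/mol too low. The guess for the end minus the start, 3.0 kcal/mol, proved 2.4 kcal/mol too low.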